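Which groups sit on or next to the reacting atoms? In `C[C:8](C)=[N+:3](C(F)F)[B-:5](F)(F)[CH2:1][CH:4]=[CH2:9]>>C[C:8](C)([CH2:9][CH:4]=[CH2:1])[N:3](C(F)F)[B:5](F)F`, two methyl groups sit on C8, a difluoromethyl group sits on N3, and two fluorines sit on B5.

As drawn, from left to right, this step is a transfer of the allyl group from boron to the imine carbon within the adduct of an allylborane with an imine, over a ring of six, giving an aminoborane.

What is the molecule on the left? It is one molecule with two opposite formal charges on neighbouring atoms: N3 carries the positive charge and B5 the negative one. N3-C8 is drawn as a double bond, and this is the imine unit of the adduct. The allyl group is bound to B5 through its methylene end C1. The double bond of that group lies between C4 and C9, and C9 is its free end.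

What is the molecule on the right? It is again one molecule, the aminoborane, and it carries no formal charges. The allyl group is bound to C8 through C9, and its double bond lies between C1 and C4, with C1 as the free end.

Which bonds are new and which are gone? The ring of six runs through C1, C4, C9, C8, N3 and B5. C9-C8 is the new bond, and C1-B5 is lost. N3-C8 drops to a single bond, C9-C4 drops to a single bond, and C4-C1 rises to a double bond.

In this class one molecule becomes another; both reaction energies are taken between the reactant and the product, each at its lowest located minimum, the reactant side's energy being taken off the product side's; everything here is at B3LYP-D3(BJ)/def2-SVP in the gas phase, the geometries and harmonic frequencies too. The correction of this step is +2.2 kcal/mol: its reaction energy is -20.5 kcal/mol in electronic energy and -18.3 kcal/mol with zero-point energy. Every vibration keeps some energy even at absolute zero, its zero-point energy; as many molecules leave as entered, and what changes is how stiff the vibrations are. Taking every class together, over 14,077 computed steps in which one molecule becomes another, none larger than 26 non-hydrogen atoms, around a median of 0.0 kcal/mol, four in five of the corrections lie from -0.9 kcal/mol to +1.8 kcal/mol; so a step of no known class is estimated by its electronic reaction energy unchanged, with 1.8 kcal/mol as the margin. The 42 steps counted for this class have their median correction at +1.8 kcal/mol, and four in five of the corrections lie between +1.4 kcal/mol and +2.2 kcal/mol; this step lies at the upper end of that range. The class's rule gives a further step's reaction energy with zero-point energy as its electronic reaction energy plus 1.8 kcal/mol, give or take 0.4 kcal/mol, that range's farthest reach from its median; it is the correction's spread that the margin measures: how accurate the reaction energy is at this level is another matter. On this step the coarser rule adds nothing: -20.5 kcal/mol against -18.3 kcal/mol computed, 2.2 kcal/mol apart, outside the coarser rule's margin of 1.8 kcal/mol. The class's rule, worked likewise: -20.5 kcal/mol plus 1.8 kcal/mol gives -18.7 kcal/mol, 0.4 kcal/mol from the computed -18.3 kcal/mol, inside the class's margin of 0.4 kcal/mol; here the class's rule comes nearer.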